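Bonds to make and break, reading `[CH:4]#[CH:9].C[B:1](C)[Cl:7]>>C[B:1](C)/[CH:4]=[CH:9]\[Cl:7]`: C4-B1 and C9-Cl7 form, B1-Cl7 breaks. The step drawn here, read from left to right, is a haloboration of an alkyne, boron and the halogen adding to one side over four centres. The alkyne here is plain ethyne, `[CH:4]#[CH:9]`: C4 and C9 are joined by a triple bond and each carries one hydrogen. Those two carbons are equivalent in the drawing, and the labels alone tell them apart. The other molecule, `C[B:1](C)[Cl:7]`, is chlorodimethylborane: B1 is three-coordinate, bearing two methyl groups and Cl7. The four centres are C4, C9, B1 and Cl7. New in the product, `C[B:1](C)/[CH:4]=[CH:9]\[Cl:7]`: C4 now bears B1 and one hydrogen, C9 bears Cl7 and one hydrogen, C4-C9 is drawn as a double bond, and B1 and Cl7 stand cis across it. Both barriers are electronic energies in the gas phase, counted from the separated molecules, on geometries from B3LYP-D3(BJ)/def2-SVP. At M06-2X/def2-TZVP this step's barrier is 21.2 kcal/mol, at ωB97M-V/def2-TZVP 19.8 kcal/mol: a move by -1.4 kcal/mol. Among the 53 steps of its class computed alike the median move is -2.4 kcal/mol; between -3.1 kcal/mol and -1.9 kcal/mol lie eight of ten: this step lies over the upper end of that span. For a next step computed alike expect the barrier at ωB97M-V/def2-TZVP within 0.7 kcal/mol of its barrier at M06-2X/def2-TZVP plus the class's median: eight of ten or more of the counted steps lay inside. With nothing added this step's barriers at M06-2X/def2-TZVP and at ωB97M-V/def2-TZVP lie 1.4 kcal/mol apart; the sum with the median, 18.8 kcal/mol, is 1.0 kcal/mol off, outside the allowance. This step belongs to the 53 steps counted.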